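Let us start with what is drawn. The diene `CS(=O)(=O)/[CH:4]=[CH:2]/[CH:3]=[CH2:1]` carries a methylsulfonyl group on C4, one of its two termini; the other terminus, C1, is a plain methylene end. The partner `[CH2:5]=[CH2:9]` is ethylene, with nothing but hydrogens on C5 and C9. Two bonds form, C1-C5 and C4-C9. C1-C3, C2-C4 and C5-C9 each drop to a single bond, and C3-C2 rises to a double bond. The reacting atoms make a ring of six at the saddle point, and the product `CS(=O)(=O)[C@H]1C=CCCC1` is a cyclohexene whose sulfonyl-bearing carbon has become saturated.

How high would we put the climb with only this in hand? The forecaster reasoned that the sulfonyl group pulls electron density out of the diene. It thought that ethylene, with no substituents, would offer no good orbital match in either direction. It also expected the sulfonyl group on C4 to get in the way of the new bond there. The forecaster concluded that the barrier should sit a little above that of the parent diene with ethylene. For the reaction energy, the forecaster argued that trading two pi bonds for two sigma bonds should release a great deal of energy. It expected the loss of conjugation between sulfonyl group and diene to trim that release slightly.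

Before any number goes on the board we fix the convention: unless something else is named, an energy here is an electronic energy at ωB97M-V/def2-TZVP on geometries from B3LYP-D3(BJ)/def2-SVP in the gas phase, and a barrier is counted from the separated molecules. For this saddle point the calculation finds a barrier of 19.2 kcal/mol in electronic energy above the separated molecules at ωB97M-V/def2-TZVP//B3LYP-D3(BJ)/def2-SVP in the gas phase. The blind forecast of 24.0 kcal/mol for the barrier in electronic energy above the separated molecules at ωB97M-V/def2-TZVP//B3LYP-D3(BJ)/def2-SVP in the gas phase was 4.8 kcal/mol too high. On the thermodynamic side we write down a reaction energy of -49.2 kcal/mol in electronic energy between the separate, relaxed molecules of the two sides at ωB97M-V/def2-TZVP//B3LYP-D3(BJ)/def2-SVP in the gas phase. As for that quantity, the blind forecast of -40.0 kcal/mol for the reaction energy in electronic energy between the separate, relaxed molecules of the two sides at ωB97M-V/def2-TZVP//B3LYP-D3(BJ)/def2-SVP in the gas phase was 9.2 kcal/mol too high.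

Now we keep the same saddle point and change only the kind of energy. As the opening correction, going from electronic energy to electronic energy with zero-point energy at B3LYP-D3(BJ)/def2-SVP in the gas phase raises the barrier, counted from the separated molecules, by 2.4 kcal/mol. With thermal terms included we have a barrier of 20.4 kcal/mol in enthalpy above the separated molecules at ωB97M-V/def2-TZVP//B3LYP-D3(BJ)/def2-SVP in the gas phase. The next kind on our list comes out as a barrier of 33.3 kcal/mol in free energy (harmonic, 1 atm) above the separated molecules at ωB97M-V/def2-TZVP//B3LYP-D3(BJ)/def2-SVP in the gas phase.

The treatment of low modes after Grimme lets each vibration's entropy lie between that of a harmonic oscillator and that of a free rotor, closer to the rotor the softer the vibration, while zero-point energy and enthalpy stay harmonic. Treated this way, the computed value is a barrier of 33.4 kcal/mol in free energy (low modes after Grimme, 1 atm) above the separated molecules at ωB97M-V/def2-TZVP//B3LYP-D3(BJ)/def2-SVP in the gas phase. Changing the standard state as well leaves us with a barrier of 31.5 kcal/mol in free energy (low modes after Grimme, 1 M) above the separated molecules at ωB97M-V/def2-TZVP//B3LYP-D3(BJ)/def2-SVP in the gas phase.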